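In `[C:7]12[C@@H](CC(C)(CC2)C)[C@H]2OC(=O)C[C@H]3[C@]([C@@]2(C[C@H]1O)C)(CC[C@H]1C(C)(C)[C@@H](O)CC[C@]31C)C.[CH:4](C(=O)OC)=[CH2:1]>>O1[C@H]2[C@@]([C@@]3(CC[C@H]4C(C)(C)[C@@H](O)CC[C@@]4([C@H]3CC1=O)C)C)(C)C[C@@H](O)[C@:7]1(CCC(C)(C)C[C@H]12)[CH2:1][CH:4]C(OC)=O`, C7 bears three carbon neighbours and no hydrogen, and one of those neighbours carries a hydroxyl group. On the other partner, C1 is the methylene end of the alkene, and C4 bears one hydrogen and the ester group.

Which bonds change? C7-C1 forms, and C1-C4 turns into a single bond. In the product C7 has four carbon neighbours, and the radical centre stands on C4, next to the ester group.

What happens here is an attack of a carbon radical on an alkene that bears an acceptor group.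

How far apart are C7 and C1 at the saddle point, and what length does the alkene bond have in that structure? The transition state has C7-C1 at 2.30 Å at the saddle and C1-C4 at 1.36 Å at the transition state.

What do these lengths stand against on either side? The alkene bond shows C1-C4 at 1.33 Å at the reactant end. The new bond and the former alkene bond appear as C7-C1 at 1.56 Å at the end of the path and C1-C4 at 1.48 Å at the path's end.

How high is the climb to this transition state? The zero is the complex of the two partners, with gas-phase free energy (1 atm, 298 K, low modes after Grimme). The source of both geometries and energies is OrbMol v2 (a neural network potential). This step has a barrier of 8.3 kcal/mol. The barrier counts from one arrangement and conformer of the partners, and a lower one may exist.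

What is the energy balance between the two sides of the step? The addition comes with a reaction energy that comes to -13.9 kcal/mol between the minima at either end. The potential imitates ωB97M-V in def2-TZVPD.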